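Which groups sit on or next to the reacting atoms in `C[N-:5][N+:3]#[C:4]C(F)(F)F.CS(=O)(=O)[C:8](C)=[CH2:7]>>CS(=O)(=O)[C@@:8]1(C)[C:4](C(F)(F)F)=[N:3][N:5](C)[CH2:7]1`? In the left-hand molecule, `C[N-:5][N+:3]#[C:4]C(F)(F)F`, N5 carries a methyl group and the formal negative charge. N3 carries the formal positive charge and is joined by a triple bond to C4, which carries a trifluoromethyl group. In its partner, `CS(=O)(=O)[C:8](C)=[CH2:7]`, C8 carries a methyl group and a methylsulfonyl group, and a double bond joins it to C7, a methylene end.

The step drawn here, read from left to right, is a 1,3-dipolar cycloaddition of a nitrile imine to an alkene.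

Which atoms of the two molecules become bonded? C4 of the nitrile imine bonds to C8 of the alkene, and N5 bonds to the methylene carbon C7. Two bonds form: C4-C8 and N5-C7.

What is gone on the product side? No atom leaves its partner, and the two molecules become one. C8-C7 drops to a single bond. C4-N3, drawn triple on the left, is drawn double on the right. The formal charges on N5 and N3 are gone as well.

What stands on the right? The product, `CS(=O)(=O)[C@@:8]1(C)[C:4](C(F)(F)F)=[N:3][N:5](C)[CH2:7]1`, is one neutral molecule with a ring of five atoms, in the order C4, N3, N5, C7, C8. C8 is a stereocentre, drawn with one configuration, and its four neighbours are C4, C7, the carbon of its methyl group and the sulfur atom. N5 is bonded to three atoms: N3, C7 and the carbon of its methyl group.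

The energies are electronic, in the gas phase; reaction energies are differences between the separate, relaxed molecules of the two sides; both levels are run on one set of geometries, from B3LYP-D3(BJ)/def2-SVP. For this step the calculation gives a reaction energy of -66.6 kcal/mol at M06-2X/def2-TZVP and of -70.3 kcal/mol at ωB97M-V/def2-TZVP: the reaction energy shifts by -3.7 kcal/mol. Among the 323 steps counted for this class, the same change of level shifts the reaction energy by -3.4 kcal/mol in the median, by -4.1 kcal/mol to -2.9 kcal/mol in eight of ten; this step is among those counted and lies inside that span. Given a further step of the class, take 3.4 kcal/mol off its reaction energy at M06-2X/def2-TZVP to estimate the one at ωB97M-V/def2-TZVP, give or take 0.7 kcal/mol, as far as that span reaches from the median; that margin is on the change of level alone. Applied to this step, the rule turns -66.6 kcal/mol into -70.0 kcal/mol (less 3.4 kcal/mol); at ωB97M-V/def2-TZVP the calculation gives -70.3 kcal/mol, 0.3 kcal/mol away, inside the margin.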